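What are the barriers of the cycloaddition `C[N:1]=[N+:2]=[N-:5].COCC[C:4]#[CH:9]>>COCC[c:4]1[n:1](C)[n:2][n:5][cH:9]1` and of its three relatives that vary the group on N1, and which other quantity changes from member to member along with those barriers?

Two bonds have to be made, N1-C4 and N5-C9, and none is drawn as breaking. N1 is the azide nitrogen that carries the group, N5 is the terminal nitrogen of the azide, and N2 stands between them with its formal positive charge. On the other partner, C4 is the inner carbon of the triple bond, bonded to the chain that ends in the methoxy group, and C9 is the terminal carbon, which bears a hydrogen. N1-N2, N2-N5 and C4-C9 stay as links of the product, drawn within a ring of five atoms made of N1, N2, N5, C9 and C4. The group on N1 and the chain on C4 end up on neighbouring ring atoms. At the transition state the reacting atoms form a ring of five atoms in each of the four members.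

The alkyne `[CH:9]#[C:4]CCOC` is the same in every member. The azide is what changes: `C[N:1]=[N+:2]=[N-:5]` for methyl, `C=CC[N:1]=[N+:2]=[N-:5]` for allyl, `COC[N:1]=[N+:2]=[N-:5]` for methoxymethyl and `CC[N:1]=[N+:2]=[N-:5]` for ethyl. In each of them a carbon is bonded directly to N1, so the atom next to the reacting nitrogen is the same element throughout. The methyl member has three hydrogens on that carbon. The other three each replace one hydrogen there: by a second carbon in the ethyl member, by the carbon of a double bond in the allyl member, and by an ether oxygen in the methoxymethyl member. As drawn, the methyl and ethyl groups form one set, saturated and made of carbon and hydrogen alone. The allyl group stands apart through its double bond, and the methoxymethyl group through its oxygen. The atoms that take up the new bonds are N1, N5, C4 and C9 in every case.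

Three things are open. How high is the barrier for each group? Does the reaction energy change along with it? And how do N1-C4 and N5-C9 stand to each other at the transition state?

What follows is electronic energy at ωB97M-V/def2-TZVP on geometries from B3LYP-D3(BJ)/def2-SVP in the gas phase, with each barrier counted from the complex of the two partners, wherever nothing else is named. Set the methyl member beside the allyl member: the barrier in electronic energy above the complex of the two partners at ωB97M-V/def2-TZVP//B3LYP-D3(BJ)/def2-SVP in the gas phase for the methyl member, 24.3 kcal/mol, is higher than that for the allyl member, 23.0 kcal/mol. Then the remaining two members go side by side: the barrier in electronic energy above the complex of the two partners at ωB97M-V/def2-TZVP//B3LYP-D3(BJ)/def2-SVP in the gas phase for the methoxymethyl member, 25.0 kcal/mol, and that for the ethyl member, 24.0 kcal/mol, are about the same. The spread over the four comes out as a range of 2.0 kcal/mol between the lowest and the highest value of the barrier in electronic energy above the complex of the two partners at ωB97M-V/def2-TZVP//B3LYP-D3(BJ)/def2-SVP in the gas phase in the series.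

Does the reaction energy change from member to member along with the barrier? In rising order of the reaction energy in electronic energy between the minima at the two ends of the path at ωB97M-V/def2-TZVP//B3LYP-D3(BJ)/def2-SVP in the gas phase: the methyl member, -73.3 kcal/mol; the allyl member, -70.6 kcal/mol, and the ethyl member, -70.2 kcal/mol, about the same; the methoxymethyl member, -66.0 kcal/mol.

Now the geometry of the saddle point. How do the two forming bonds compare in length? N1-C4 at the transition state of the methyl member, 2.23 Å, is longer than N5-C9, 2.13 Å, and N1-C4 at the transition state of the allyl member, 2.23 Å, is longer than N5-C9, 2.14 Å. N1-C4 at the transition state of the ethyl member, 2.24 Å, is longer than N5-C9, 2.12 Å, and N5-C9 at the transition state of the methoxymethyl member, 2.11 Å, is shorter than N1-C4, 2.23 Å.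

A second measure of the forming bonds is their order, and bond orders are Wiberg bond orders in the IAO basis, at B3LYP-D3(BJ)/def2-SVP. Where on the path does the saddle point stand? The transition state is early in all four members. How far have the new bonds come there? The two forming bonds have made 22% of their change in bond order on average at the transition state of the methyl member, and the two forming bonds have made 22% of their change in bond order on average at the transition state of the allyl member. For the other two, the two forming bonds have made 22% of their change in bond order on average at the transition state of the ethyl member, and the two forming bonds have made 23% of their change in bond order on average at the transition state of the methoxymethyl member.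

Taking the bond orders bond by bond, N5-C9 and N1-C4 are about equally far along at the transition state of the methyl member. At the transition state of the ethyl member, N5-C9 and N1-C4 are about equally far along, and N5-C9 and N1-C4 are about equally far along at the transition state of the allyl member.

How evenly do the two bonds change in each member? The calculation assigns a synchronicity of 0.92 at the transition state of the methyl member and a synchronicity of 0.93 at the transition state of the allyl member. For the remaining pair it gives a synchronicity of 0.91 at the transition state of the ethyl member and a synchronicity of 0.91 at the transition state of the methoxymethyl member.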